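The ring of atoms in which the bonds change can be traced through the labels of this reaction: `C1CC1[C:7]([CH:6]=[CH2:8])=[CH2:3].CC(=O)OC[CH:5]=[O:4]>>CC(=O)OC[C@@H:5]1[CH2:3][C:7](C2CC2)=[CH:6][CH2:8][O:4]1`.

As drawn, from left to right, this step is a hetero-Diels-Alder reaction of a diene with a heterodienophile.

The diene `[CH2:8]=[CH:6][C:7](=[CH2:3])C1CC1` contributes the chain C3, C7, C6 and C8, and `CC(=O)OC[CH:5]=[O:4]` contributes its carbonyl atoms C5 and O4. At the saddle point these reacting atoms form a ring of six, and its shape is exo, with acetoxymethyl as the reference group. Reading across the arrow, two bonds form, C3-C5 and C8-O4. C3-C7 and C6-C8 each drop to a single bond, C7-C6 rises to a double bond, and C5-O4 drops to a single bond. The cyclopropyl group on C7 and the acetoxymethyl group on C5 stand outside the ring of changing bonds, and both are still present in the product `CC(=O)OC[C@@H]1CC(C2CC2)=CCO1`.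

The saddle point and the minima on both sides were optimised at B3LYP-D3(BJ)/def2-SVP, and each other level used here is a single point on those structures. How high is the barrier for this step, and how far does its number differ from level to level? What energy separates the two sides of the reaction?

The setting, unless another is named: electronic energy, B3LYP-D3(BJ)/def2-SVP, the gas phase, with a barrier measured from the separated molecules. The optimisation itself yields a barrier of 17.1 kcal/mol in electronic energy above the separated molecules at B3LYP-D3(BJ)/def2-SVP in the gas phase. The first single point gives a barrier of 22.9 kcal/mol in electronic energy above the separated molecules at ωB97M-V/def2-TZVP//B3LYP-D3(BJ)/def2-SVP in the gas phase. The second single point gives a barrier of 21.9 kcal/mol in electronic energy above the separated molecules at ωB97X-D/6-311+G(d,p)//B3LYP-D3(BJ)/def2-SVP in the gas phase.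

Now the two ends of the step. The optimised structures yield a reaction energy of -30.3 kcal/mol in electronic energy between the separate, relaxed molecules of the two sides at B3LYP-D3(BJ)/def2-SVP in the gas phase. The first single point places the step at a reaction energy of -29.0 kcal/mol in electronic energy between the separate, relaxed molecules of the two sides at ωB97M-V/def2-TZVP//B3LYP-D3(BJ)/def2-SVP in the gas phase. The second places it at a reaction energy of -29.4 kcal/mol in electronic energy between the separate, relaxed molecules of the two sides at ωB97X-D/6-311+G(d,p)//B3LYP-D3(BJ)/def2-SVP in the gas phase.

What remains is the size of each shift in the barrier, taken in the same sequence. Going from B3LYP-D3(BJ)/def2-SVP to ωB97M-V/def2-TZVP//B3LYP-D3(BJ)/def2-SVP, in electronic energy in the gas phase, raises the barrier, counted from the separated molecules, by 5.8 kcal/mol. Likewise, going from B3LYP-D3(BJ)/def2-SVP to ωB97X-D/6-311+G(d,p)//B3LYP-D3(BJ)/def2-SVP, in electronic energy in the gas phase, raises the barrier, counted from the separated molecules, by 4.8 kcal/mol.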